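The bonds to be made and broken in `CC(=O)O[CH2:3][CH2:4][Se@:6](C)=[O:9]>>CC(=O)O[CH:3]=[CH2:4].C[Se:6][OH:9]` are H3-O9, H3-C3 and C4-Se6. The step drawn here, read from left to right, is a selenoxide syn elimination. The reactant is an acetate ester whose alkoxy oxygen stands on C3; C3 is joined to C4, and C4 carries Se6. Se6 is a stereocentre as drawn, with a methyl group and a double bond to O9. H3 is one of the two hydrogens on C3. H3 passes from C3 to O9: H3-C3 breaks and H3-O9 forms. C4-Se6 breaks as well. C3-C4 rises to a double bond, and Se6-O9 drops to a single bond. One product is vinyl acetate, with C4 as its methylene end. The other is methaneselenenic acid, in which O9 bears the former H3. At the saddle point C3, C4, Se6, O9 and H3 form a ring of five atoms. The geometries are those optimised in the gas phase, and a solvent model enters by single-point energies on them; each barrier stands above the reactant at its lowest located minimum; the barriers told here are electronic energies, all at B3LYP-D3(BJ)/def2-SVP. This step's barrier is 26.5 kcal/mol in a conductor-like polarizable continuum model of acetonitrile and 26.6 kcal/mol in the SMD (solvation model based on density) continuum model of acetonitrile; that makes a shift of +0.1 kcal/mol. With 148 steps of this class counted, the barrier shifts by a median of -0.4 kcal/mol, in eight of ten steps by -0.7 kcal/mol to -0.1 kcal/mol; this step is one of the counted; it lies above that span. If a further step of this class is in question, the class's rule gives that step's barrier in the SMD model of acetonitrile as the one in the conductor-like model of acetonitrile less 0.4 kcal/mol, plus or minus 0.3 kcal/mol, the farthest that the span runs from its median; no error of a continuum model is in that margin, only the spread of the shift; at 0.3 kcal/mol the margin is over half of the median's 0.4 kcal/mol: the rule says which way the barrier shifts rather than how far. On the present step 26.5 kcal/mol less 0.4 kcal/mol comes out at 26.1 kcal/mol; the barrier computed in the SMD model of acetonitrile is 26.6 kcal/mol; the gap, 0.5 kcal/mol, lies outside the margin; without the 0.4 kcal/mol of the rule the gap is 0.1 kcal/mol, the smaller of the two: here the 0.4 kcal/mol takes the estimate further off. On the same geometries the more reliable ωB97M-V/def2-TZVP puts this step's gas-phase barrier 9.2 kcal/mol higher than B3LYP-D3(BJ)/def2-SVP does.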